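The cyanomethyl member: `C[C:9](=[O:1])[C:5](CC#N)=[C:7]=[O:2].FC(F)(F)[CH:3]=[O:10]>>C[C:9]1=[C:5](CC#N)[C:7](=[O:2])[O:10][C@@H:3](C(F)(F)F)[O:1]1`. The ethyl member: `CC[C:5](=[C:7]=[O:2])[C:9](C)=[O:1].FC(F)(F)[CH:3]=[O:10]>>CC[C:5]1=[C:9](C)[O:1][C@@H:3](C(F)(F)F)[O:10][C:7]1=[O:2]`.

The two reactions shown share their class: either one, taken from left to right as drawn, is a [4+2] cycloaddition of an alpha-oxoketene with a carbonyl compound to a 1,3-dioxin-4-one.

The same aldehyde stands on the left-hand side of both reactions, `[O:10]=[CH:3]C(F)(F)F`: C3 is double-bonded to O10 and carries a hydrogen and the trifluoromethyl group. The second molecule on that side has the same reacting frame in both members. C5 is double-bonded to C7, C7 is double-bonded to O2, and C5 is also bonded to C9, which carries a methyl group and is double-bonded to O1. The right-hand side of each reaction is a single molecule with a six-membered ring. Its ring atoms, in order, are C9, C5, C7, O10, C3 and O1. Two bonds form: O1-C3 and C7-O10. No pair of atoms bonded on the left-hand side comes apart on the right-hand side. C3-O10 drops to a single bond, O1-C9 drops to a single bond, C5-C7 drops to a single bond, and C9-C5 rises to a double bond. The one group that is changed is the group on C5: cyanomethyl in the cyanomethyl member, ethyl in the ethyl member. On both sides of each reaction it sits directly on C5, an atom whose bonds to C7 and C9 change. C5 is next to C7, which takes up the new bond to O10. On the right-hand side, C5 is a ring atom.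

Right-hand side less left-hand side, taken between the separate, relaxed molecules of the two sides: that is either member's reaction energy; gas phase and electronic energy are common to the four reaction energies; structures are not part of the comparison: reactants and products are those optimised at B3LYP-D3(BJ)/def2-SVP for both levels; a difference of 1.0 kcal/mol or less is too close to call; above that, the lower reaction energy is the more negative or less positive one. Taken at M06-2X/def2-TZVP, the reaction energy is -37.7 kcal/mol in the cyanomethyl member's case and -36.1 kcal/mol in the ethyl member's, so that the cyanomethyl member lies 1.6 kcal/mol lower. At ωB97M-V/def2-TZVP the cyanomethyl member shows a reaction energy of -35.6 kcal/mol, the ethyl member one of -34.3 kcal/mol: the cyanomethyl member is lower in reaction energy by 1.3 kcal/mol. On paper, the ethyl member's reaction forwards and the cyanomethyl member's backwards add up to an exchange, whose energy is the ethyl member's reaction energy less the cyanomethyl member's. From M06-2X/def2-TZVP to ωB97M-V/def2-TZVP, +2.1 kcal/mol is the shift of the cyanomethyl member's reaction energy and +1.8 kcal/mol that of the ethyl member's; the difference between the two changes by 0.3 kcal/mol, from +1.6 kcal/mol to +1.3 kcal/mol. From 468 reactions of this class 824 pairs were formed and counted: this change of level shifts a reaction energy by 1.9 kcal/mol and the difference within a pair by 0.3 kcal/mol, median sizes; in eight pairs out of ten the difference changes by at most 0.5 kcal/mol; a lower member is named at M06-2X/def2-TZVP in 567 pairs; at ωB97M-V/def2-TZVP that member stays lower in 527, gives way in none, and the call is too close in 40; this pair was itself counted. Given a further pair from this class, carry the difference at M06-2X/def2-TZVP over unchanged; eight times out of ten the difference at ωB97M-V/def2-TZVP lies within 0.5 kcal/mol of that; the lower member stays the lower in 527 of 567 pairs that can be ranked; single reaction energies are shifted at least twice as much, 1.9 kcal/mol against 0.3 kcal/mol in the median; agreement between the two settings is counted; the accuracy of either level is a separate matter. Carried over unchanged, this pair's difference would be off by 0.3 kcal/mol, within the 0.5 kcal/mol allowed; at M06-2X/def2-TZVP as at ωB97M-V/def2-TZVP, the lower reaction energy belongs to the cyanomethyl member.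

How often such an estimate holds was counted on some computed cases of the class; for further cases it may hold less often.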